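`CO[C:10]1=[C:2](C)[N:6](C)[C:9](=[O:5])[C:1]1=[O:7]`

Student: When someone quotes "the barrier" for this ring opening, which number am I actually looking at?

Tutor: Let us begin with the bonds, because the number belongs to them. N6-C9 breaks and C9-C1 breaks. The ring of `CO[C:10]1=[C:2](C)[N:6](C)[C:9](=[O:5])[C:1]1=[O:7]` has five atoms: C10, C2, N6, C9 and C1. Losing those two bonds opens it and sets C9 free with O5 still attached, as carbon monoxide, `[C-:9]#[O+:5]`. C9-O5 rises to a triple bond. The remaining chain rearranges to give `C/[N:6]=[C:2](\C)[C:10](=[C:1]=[O:7])OC`. N6-C2 rises to a double bond, C10-C2 drops to a single bond, and C1-C10 rises to a double bond. The methoxy group stays on C10, and the methyl groups stay on C2 and N6.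

All of these changes belong to one reaction step, with one saddle point. Two questions are open. How high does that saddle point stand above the minimum on the reactant side? And how far does its height move when the geometries stay untouched and only the level of theory for the energy changes?

One saddle point can carry several correct numbers, and each needs its convention. For this answer, the level is ωB97M-V/def2-TZVP//B3LYP-D3(BJ)/def2-SVP in the gas phase and the energies are given in electronic energy, unless something else is named; a barrier is counted from the minimum at the reactant end of the path. Counted that way, the calculation finds a 49.2 kcal/mol barrier in electronic energy above the minimum at the reactant end of the path at ωB97M-V/def2-TZVP//B3LYP-D3(BJ)/def2-SVP in the gas phase for this ring opening.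

Now hold the structures still and turn to the second question. With the saddle point and the minima on both sides kept as optimised at B3LYP-D3(BJ)/def2-SVP, the barrier in electronic energy above the minimum at the reactant end of the path in the gas phase comes to 52.7 kcal/mol at B3LYP-D3(BJ)/def2-SVP, 49.8 kcal/mol at B3LYP/6-31G(d), 49.2 kcal/mol at M06-2X/6-311+G(d,p), 52.9 kcal/mol at ωB97X-D/6-311+G(d,p) and 49.2 kcal/mol at ωB97M-V/def2-TZVP.

Each of these values can also be set against the one from the level that produced the geometries. To begin with, going from B3LYP-D3(BJ)/def2-SVP to B3LYP/6-31G(d)//B3LYP-D3(BJ)/def2-SVP, in electronic energy in the gas phase, lowers the barrier, counted from the minimum at the reactant end of the path, by 2.9 kcal/mol. Next, going from B3LYP-D3(BJ)/def2-SVP to M06-2X/6-311+G(d,p)//B3LYP-D3(BJ)/def2-SVP, in electronic energy in the gas phase, lowers the barrier, counted from the minimum at the reactant end of the path, by 3.4 kcal/mol. Finally, going from B3LYP-D3(BJ)/def2-SVP to ωB97X-D/6-311+G(d,p)//B3LYP-D3(BJ)/def2-SVP, in electronic energy in the gas phase, moves the barrier, counted from the minimum at the reactant end of the path, by 0.3 kcal/mol, which counts as about the same.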